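Bonds to make and break, read off `CC[C@:1]1(C)[CH:4]=[CH:7][CH2:5]1>>CC/[C:1](C)=[CH:4]\[CH:7]=[CH2:5]`: C1-C5 is the one bond that breaks, and the other three changes are changes of order among the same ring atoms.

As drawn, from left to right, this step is an electrocyclic ring opening of a cyclobutene.

Start with the reactant. It is a four-membered carbon ring, and going round it the atoms run C1, C4, C7, C5, with C5 bonded back to C1. The ring holds one double bond, C4-C7; its other three ring bonds are single. C1 carries no hydrogen. Besides its two ring bonds it bears a methyl group and an ethyl group, which gives it four different neighbours, and it is drawn as a stereocentre with a defined configuration. C4 and C7 bear one hydrogen each. C5 is a methylene group, bonded to C1 and C7.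

Now the changes at these four atoms. C1-C5 breaks, and the ring opens. C1-C4 rises to a double bond. C7-C5 rises to a double bond. C4-C7 drops to a single bond. The methyl and ethyl groups stay bonded to C1, and every hydrogen stays on its carbon. Reactant and product are isomers, with seven carbons on each side.

What is new in the product is an open chain with two double bonds joined through C4-C7. C1 now has three neighbours and has stopped being a stereocentre; it is the end of the diene that bears the methyl and ethyl groups. C5 is the other end, a methylene group bonded only to C7. The drawn geometry at the new C1-C4 double bond places the ethyl group and C7 on the same side, with the methyl group on the opposite side.

B3LYP-D3(BJ)/def2-SVP for energies, geometries and harmonic frequencies alike, an ideal gas at 298.15 K and 1 atm; in this class one molecule passes through the saddle point, and barriers count from the reactant at its lowest located minimum. The Gibbs free energy of activation is the electronic barrier plus the changes in zero-point energy and thermal enthalpy, plus the entropy term, which is minus the temperature times the change in entropy. This reaction's barrier: 35.4 kcal/mol in electronic energy, 33.1 kcal/mol in free energy; the correction is -2.3 kcal/mol. By itself the entropy term is -0.4 kcal/mol: on one molecule's way to the saddle point, translation and nearly all rotation stay as they were. Over 208 counted reactions of the class: a median of -1.8 kcal/mol, -2.5 kcal/mol to -1.3 kcal/mol for four in five; here it lies inside that range. Taking 1.8 kcal/mol off the electronic barrier of each of these reactions gave the one in free energy to within 0.7 kcal/mol in at least four cases in five: the margin to keep. What the median correction gives here, 33.6 kcal/mol, misses the computed 33.1 kcal/mol by 0.5 kcal/mol: inside the margin.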